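How high is the barrier of the step `[Cl:2][C:7][Cl:1].CC(C)(OC(F)(F)F)[C:3]#[CH:8]>>CC(C)(OC(F)(F)F)[C:3]1=[CH:8][C@:7]1([Cl:2])[Cl:1]`, and how many correct numbers can be quoted for that one saddle point?

Two bonds form, C7-C8 and C7-C3, and none breaks as drawn. Both new bonds start at C7, the carbon that bears Cl1 and Cl2. C8-C3 is drawn triple in the reactant and double in the product. C3 also carries the carbon with the two methyl groups and the trifluoromethoxy oxygen, while C8 carries a hydrogen. The product holds a three-membered ring.

As drawn, from left to right, this step is an addition of a singlet carbene to an alkyne (a cyclopropene forms).

Three questions are open. How high does the saddle point lie above the two molecules? How does that height respond as the kind of energy changes? And what happens to it when the count starts from the complex of the two partners?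

Energies are given in electronic energy at ωB97M-V/def2-TZVP//B3LYP-D3(BJ)/def2-SVP in the gas phase, unless something else is named, and a barrier is counted from the separated molecules. On that footing the calculation gives a 4.0 kcal/mol barrier in electronic energy above the separated molecules at ωB97M-V/def2-TZVP//B3LYP-D3(BJ)/def2-SVP in the gas phase.

Now the kinds of energy, one at a time. Zero-point energy comes next, with a 4.4 kcal/mol barrier in electronic energy with zero-point energy above the separated molecules at ωB97M-V/def2-TZVP//B3LYP-D3(BJ)/def2-SVP in the gas phase. Enthalpy gives a 4.3 kcal/mol barrier in enthalpy above the separated molecules at ωB97M-V/def2-TZVP//B3LYP-D3(BJ)/def2-SVP in the gas phase. The step to free energy leads to a 15.7 kcal/mol barrier in free energy (harmonic, 1 atm) above the separated molecules at ωB97M-V/def2-TZVP//B3LYP-D3(BJ)/def2-SVP in the gas phase.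

The treatment of low modes after Grimme gives each vibration an entropy between that of a harmonic oscillator and that of a free rotor, closer to the rotor the softer the vibration, while zero-point energy and enthalpy stay harmonic. With that treatment the calculation arrives at a 16.8 kcal/mol barrier in free energy (low modes after Grimme, 1 atm) above the separated molecules at ωB97M-V/def2-TZVP//B3LYP-D3(BJ)/def2-SVP in the gas phase.

The standard state remains. The harmonic treatment now comes to a 13.8 kcal/mol barrier in free energy (harmonic, 1 M) above the separated molecules at ωB97M-V/def2-TZVP//B3LYP-D3(BJ)/def2-SVP in the gas phase. The treatment after Grimme comes to a 14.9 kcal/mol barrier in free energy (low modes after Grimme, 1 M) above the separated molecules at ωB97M-V/def2-TZVP//B3LYP-D3(BJ)/def2-SVP in the gas phase.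

Every figure so far starts from the separated molecules. The second starting point comes next, with a 7.6 kcal/mol barrier in electronic energy above the complex of the two partners at ωB97M-V/def2-TZVP//B3LYP-D3(BJ)/def2-SVP in the gas phase. In free energy the same zero carries a 10.1 kcal/mol barrier in free energy (harmonic, 1 M) above the complex of the two partners at ωB97M-V/def2-TZVP//B3LYP-D3(BJ)/def2-SVP in the gas phase.

How far apart do the two zeros lie? Counted from the complex of the two partners the barrier in electronic energy at B3LYP-D3(BJ)/def2-SVP in the gas phase is 5.2 kcal/mol higher than counted from the separated molecules. Keep basis-set superposition in mind: with a double-zeta basis, partners that sit close use each other's basis functions, so the complex and the saddle point both come out a few kcal/mol too low relative to the separated molecules.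

Where does the step lead? The path closes with a reaction energy of -69.7 kcal/mol in electronic energy between the minima at the two ends of the path at B3LYP-D3(BJ)/def2-SVP in the gas phase. The step shows a reaction energy of -65.1 kcal/mol in electronic energy between the minima at the two ends of the path at ωB97M-V/def2-TZVP//B3LYP-D3(BJ)/def2-SVP in the gas phase.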